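Each reactant is drawn with a three-membered ring of one nitrogen and two carbons: `N#Cc1cccc([N:6]2[CH2:8][C:5]2(C#N)C#N)c1` for the 3-cyanophenyl member and `N#C[C:5]1(C#N)[CH2:8][N:6]1c1ccco1` for the 2-furyl member. In both, C5 bears two cyano groups, C8 is a methylene end and N6 bears the group that varies. The drawn step of the 3-cyanophenyl member is `N#Cc1cccc([N:6]2[CH2:8][C:5]2(C#N)C#N)c1>>N#Cc1cccc([N+:6](=[CH2:8])[C-:5](C#N)C#N)c1`, and the 2-furyl member has its counterpart. C5-C8 breaks and N6-C8 rises to a double bond in both members. N6 ends with a formal positive charge and C5 with a formal negative charge. The one change sits on a reacting atom, with the varied group bonded directly to N6.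

The forecaster reasoned that the question was which group would better support a positive charge developing on N6. The forecaster argued that the ring oxygen of the 2-furyl group would push density toward the ring carbon on N6 and into the developing positive centre. The 3-cyanophenyl group was expected to withdraw density from N6 and to give no compensating support. The forecaster expected the 2-furyl member to have the lower barrier by a definite gap.

Barriers are counted from the reactant at its lowest located minimum; unless something else is named they are given in electronic energy, in the gas phase, at ωB97M-V/def2-TZVP//B3LYP-D3(BJ)/def2-SVP. The blind forecast that the 2-furyl member would have the lower barrier does not hold: the barrier in electronic energy above the reactant at its lowest located minimum at ωB97M-V/def2-TZVP//B3LYP-D3(BJ)/def2-SVP in the gas phase for the 2-furyl member, 34.5 kcal/mol, is higher than that for the 3-cyanophenyl member, 33.4 kcal/mol. For the size of the gap, the blind forecast of 3.0 kcal/mol for the gap by which the 2-furyl member would lie below the other, both barriers taken in electronic energy above the reactant at its lowest located minimum at ωB97M-V/def2-TZVP//B3LYP-D3(BJ)/def2-SVP in the gas phase, came out 4.1 kcal/mol too large. Going from the 3-cyanophenyl member to the 2-furyl member, the barrier in electronic energy above the reactant at its lowest located minimum at ωB97M-V/def2-TZVP//B3LYP-D3(BJ)/def2-SVP in the gas phase of the 2-furyl member lies 1.1 kcal/mol above that of the 3-cyanophenyl member.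

At each transition state the bond to examine is C5-C8, the one that breaks in this step. Bond orders are Wiberg bond orders in the IAO basis, at B3LYP-D3(BJ)/def2-SVP. The two members are about the same in the C5-C8 distance and the share of its change in bond order that C5-C8 has made, all at the transition state. For the place of the saddle point on the path, the transition state is central in both members. The step ends at the open forms `C=[N+](c1cccc(C#N)c1)[C-](C#N)C#N` and `C=[N+](c1ccco1)[C-](C#N)C#N`, each with its two formal charges. For these end points, the reaction energy in electronic energy between the separate, relaxed molecules of the two sides at ωB97M-V/def2-TZVP//B3LYP-D3(BJ)/def2-SVP in the gas phase for the 2-furyl member, 9.7 kcal/mol, is higher than that for the 3-cyanophenyl member, 8.4 kcal/mol. Finally, the barrier in electronic energy above the reactant at its lowest located minimum at B3LYP-D3(BJ)/def2-SVP in the gas phase for the 3-cyanophenyl member, 25.2 kcal/mol, is lower than that for the 2-furyl member, 26.7 kcal/mol.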